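In the step `C[S:2][O:9][C@H:3](C)[C:5]#[C:1]C(F)(F)F>>C[S@@:2](=[O:9])[C:1](C(F)(F)F)=[C:5]=[CH:3]C`, a methyl group sits on S2, a methyl group and a hydrogen sit on C3, and a trifluoromethyl group sits on C1. The step drawn here, read from left to right, is a [2,3]-sigmatropic rearrangement of a propargylic sulfenate to an allenyl sulfoxide. The reactant is an open chain: S2 is singly bonded to O9, O9 to C3, and C3 to C5, and a triple bond joins C5 to C1. Its one stereocentre as drawn is C3, which bears four different substituents: the oxygen, the methyl group, the hydrogen and the alkyne carbon. The product is a sulfoxide in which S2 is bonded to its methyl carbon, to O9 and to C1, and its drawn stereocentre is S2. The new bond is C1-S2, which joins the sulfur to the alkyne carbon bearing the trifluoromethyl group. C3-O9 is gone, and O9 is terminal in the product. O9-S2 rises to a double bond. C5-C3 also rises to a double bond. C1-C5, a triple bond in the reactant, is drawn as a double bond in the product. C1, C5 and C3 make up the allene unit, in which C5 is bonded to no other atom. The energies are electronic, in the gas phase; by reaction energy is meant the difference between the reactant and the product, each at its lowest located minimum; both levels are run on one set of geometries, from B3LYP-D3(BJ)/def2-SVP. The reaction energy of this step is 3.7 kcal/mol at B3LYP-D3(BJ)/def2-SVP, -5.2 kcal/mol at ωB97M-V/def2-TZVP: the reaction energy shifts by -8.9 kcal/mol; so the reaction energy changes sign with the level. Over 138 counted steps of this class, the shift has its median at -7.8 kcal/mol; -9.1 kcal/mol to -6.7 kcal/mol holds eight of ten; this step is among those counted and lies inside that span. As to a further step of the class, the estimate of the reaction energy at ωB97M-V/def2-TZVP is the value at B3LYP-D3(BJ)/def2-SVP less 7.8 kcal/mol, give or take 1.3 kcal/mol, as far as that span reaches from the median; it is the shift's spread that the margin measures: how near either level comes to the true value is another matter. For this step the rule yields 3.7 kcal/mol less 7.8 kcal/mol, that is -4.1 kcal/mol; at ωB97M-V/def2-TZVP the calculation gives -5.2 kcal/mol; the two values lie 1.1 kcal/mol apart, inside the margin; the rule aside, 8.9 kcal/mol separates the value at B3LYP-D3(BJ)/def2-SVP from the value at ωB97M-V/def2-TZVP.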